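`COC(OC)[C:6]1=[CH:2][C:7](C)(C)[S:1][CH:5]=[CH:8]1`

Two methyl groups sit on C7, right next to S1, and a dimethoxymethyl group sits on C6, two bonds along the ring from C7: `COC(OC)[C:6]1=[CH:2][C:7](C)(C)[S:1][CH:5]=[CH:8]1>>COC(OC)/[C:6]([CH:2]=[C:7](C)C)=[CH:8]/[CH:5]=[S:1]`.

As drawn, from left to right, this step is a six-electron ring opening of a 2H-thiopyran, in which the bond from sulfur to the saturated ring carbon breaks, to an open-chain thiocarbonyl compound with a cis middle double bond.

The reactant is a six-membered ring made of one sulfur and five carbons, with two double bonds in it. S1 is bonded to C7 and to C5, and C7 is bonded to C2. C2 bears one hydrogen and is double-bonded to C6, which is singly bonded to C8. C8 is double-bonded to C5, and each of these two carbons bears one hydrogen.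

The product has no ring. Its chain runs from S1 through C5, C8, C6 and C2 to C7, with sulfur at one end as a thiocarbonyl sulfur and the dimethyl-bearing carbon at the other. The dimethoxymethyl group is a branch on C6, in the middle of the chain.

The S1-C7 bond breaks, and no pair of atoms that were unbonded in the ring gets a new bond. S1-C5 rises to a double bond. C7-C2 rises to a double bond. C6-C8 rises to a double bond. C2-C6 drops to a single bond, and C8-C5 drops to a single bond.

A reaction energy is the difference between the reactant and the product, each at its lowest located minimum; the energies are electronic, in the gas phase; both levels are run on one set of geometries, from B3LYP-D3(BJ)/def2-SVP. At B3LYP-D3(BJ)/def2-SVP this step's reaction energy is 14.9 kcal/mol; at ωB97M-V/def2-TZVP it is 18.9 kcal/mol: a shift of +4.0 kcal/mol. In this class, with 290 steps counted, the same change of level shifts the reaction energy by +5.6 kcal/mol in the median, by +3.8 kcal/mol to +7.0 kcal/mol in eight of ten; among those counted, this step lies inside that span. For a further step in this class, the estimate of the reaction energy at ωB97M-V/def2-TZVP is the value at B3LYP-D3(BJ)/def2-SVP plus 5.6 kcal/mol; the margin is 1.8 kcal/mol (how far the span above reaches from its median); what the margin covers is the shift's spread among the counted steps, not the error of either level. This step by the rule: 14.9 kcal/mol plus 5.6 kcal/mol comes to 20.5 kcal/mol; the value computed at ωB97M-V/def2-TZVP is 18.9 kcal/mol, a gap of 1.6 kcal/mol, inside the margin.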